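`[H]/N=[C:2]1/C[CH:1]1[NH2:6]`

On the drawing, C1 carries a hydrogen, H1, and an amino group whose nitrogen is N6, while C2, bonded to C1, carries a doubly bonded imino group: `[H]/N=[C:2]1/C[CH:1]1[NH2:6]>>[H]/N=[CH:2]/C[C-:1]=[NH2+:6]`. In this step, as in every member of its class, a carbon-hydrogen bond forms, a carbon-carbon bond breaks, a carbon-hydrogen bond breaks and a carbon-nitrogen single bond becomes a double bond; the members are steps that start from one molecule, all from two public data sets and recomputed here. The class takes in which changing bonds share an atom and leaves out all else in a structure; in size the members go up to 10 non-hydrogen atoms.

The reactant is a neutral three-membered ring of carbon atoms, with a methylene group as the third corner. One ring carbon bears the imine and its neighbour bears the primary amine. The imino nitrogen has one hydrogen and N6 has two. H1 is the one hydrogen on C1, and C2 has no hydrogen in the reactant. In this step H1 passes from C1 to C2: C1-H1 breaks and C2-H1 forms. C1-C2 breaks in the same step, and this opens the ring. C1-N6 rises to a double bond. The product is an open chain in which the methylene group links C1 and C2. C2 now bears the former H1 beside its imino group. C1 bears N6 and the methylene group and has no hydrogen. It is drawn with a formal negative charge, and N6 with a formal positive charge.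

Both barriers are electronic energies in the gas phase, counted from the minimum at the reactant end of the path, on geometries from B3LYP-D3(BJ)/def2-SVP. The barrier of this step: 67.2 kcal/mol at M06-2X/def2-TZVP; 68.5 kcal/mol at ωB97M-V/def2-TZVP; the move, +1.3 kcal/mol. The class's own record, 94 steps computed alike: a median move of -0.3 kcal/mol, eight of ten from -1.1 kcal/mol to +1.1 kcal/mol: this step lies over the upper end of that span. Between M06-2X/def2-TZVP and ωB97M-V/def2-TZVP the class's median move is small, -0.3 kcal/mol: on a next step of this class computed alike it is the allowance that counts: 1.4 kcal/mol around the barrier at M06-2X/def2-TZVP with the median added, as in eight of ten or more of these steps. Left as it stands, this step's 67.2 kcal/mol at M06-2X/def2-TZVP lies 1.3 kcal/mol from its barrier at ωB97M-V/def2-TZVP; once the median is added the distance is 1.6 kcal/mol (the sum: 66.9 kcal/mol): outside the allowance; here the barrier at M06-2X/def2-TZVP taken as it is lies nearer than the sum. This step belongs to the 94 steps counted.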